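How high is the barrier when this diazo compound meets this imine, and what margin do I keep for a further reaction of the same class?

Let us start from the drawing, `CC(=O)[CH:9]=[N+:7]=[N-:3].C[C:1](C)=[N:6]CC#N>>CC(=O)[C@@H:9]1[N:7]=[N:3][N:6](CC#N)[C:1]1(C)C`. As drawn, from left to right, this step is a 1,3-dipolar cycloaddition of a diazo compound to an imine.

In the diazo compound, C9 bears an acetyl group and one hydrogen, and it is doubly bonded to N7. The carbonyl carbon of the acetyl group is joined directly to C9. N7 carries the formal positive charge and is doubly bonded to N3, the end nitrogen, which carries the formal negative charge.

In the imine, C1 bears two methyl groups and is doubly bonded to N6. N6 bears a methylene group, and that methylene carries the cyano group, which stands outside the bond changes.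

Now to the changes. Two bonds form, and each joins one molecule to the other. C9-C1 forms between the carbon bearing the acetyl group and the imine carbon bearing the two methyl groups. N3-N6 forms between the end nitrogen of the diazo compound and the imine nitrogen. C9-N7 drops to a single bond, and C1-N6 drops to a single bond as well. At the saddle point the reacting atoms form a ring of five atoms, and the carbonyl of the acetyl group is s-trans to the C9-N7 bond.

The product holds a new five-membered ring made of C9, N7, N3, N6 and C1. As drawn, N7 and N3 are joined by a double bond, neither bears a formal charge, and C9 is a stereocentre.

In this class two molecules meet at the saddle point; level, geometries and harmonic frequencies: B3LYP-D3(BJ)/def2-SVP, gas phase; both barriers count from the separated molecules. Added here is the change in zero-point energy, the energy that a molecule's vibrations keep even at absolute zero. The barrier goes from 18.1 kcal/mol in electronic energy to 20.0 kcal/mol with zero-point energy: by +1.9 kcal/mol. In the 54 reactions counted for this class the median correction is +1.7 kcal/mol, four in five from +1.2 kcal/mol to +2.1 kcal/mol. A margin of 0.5 kcal/mol around the electronic barrier plus 1.7 kcal/mol took in at least four in five of these reactions: keep it for a further reaction. This reaction's own sum, 19.8 kcal/mol, misses the computed 20.0 kcal/mol by 0.2 kcal/mol: inside the margin.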